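An amide carbonyl carbon, an amino group and a hydroxyl group stand at or beside the reacting atoms of this step, drawn as `CN[C:3](=O)/[C:4](=[CH:8]/O)[NH2:9]>>CN[C:3](=O)[CH:8](O)[C-:4]=[NH2+:9]`. A class means here the same pattern of bonds that form, break or change their order, between the same elements; its members are steps of two public data sets, computed anew.

What does the reactant carry at each reacting atom? In `CN[C:3](=O)/[C:4]([NH2:9])=[CH:8]/O`, C3 is the carbonyl carbon: it holds a doubly bonded oxygen and a methylamino group, and its third bond goes to C4. C4 is an alkene carbon, doubly bonded to C8, and it also bears N9, the nitrogen of an amino group with two hydrogens. C8, the other alkene carbon, bears a hydroxyl group and one hydrogen.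

Which bonds change between these atoms? C3-C4 breaks and C3-C8 forms, so the whole amide group passes from C4 to the neighbouring carbon C8. In the same step C4-C8 drops to a single bond and C4-N9 rises to a double bond. The methyl group, the carbonyl oxygen, the hydroxyl group and every hydrogen stay on the atoms that held them.

What is new in the product `CN[C:3](=O)[CH:8](O)[C-:4]=[NH2+:9]`? C8 now bears four different groups: the amide group, C4, the hydroxyl group and its hydrogen. C4 has two neighbours, C8 and N9, and carries a formal negative charge; N9, with its two hydrogens, carries a formal positive charge.

What shape do the reacting atoms take on the way? At the saddle point C3, C4 and C8 form a three-membered ring, and C4-N9 lies outside that ring.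

Electronic energies in the gas phase, barriers from the minimum at the reactant end of the path; both levels on geometries from B3LYP-D3(BJ)/def2-SVP. This step's barrier is 60.6 kcal/mol at B3LYP/def2-SVP and 60.6 kcal/mol at B3LYP-D3(BJ)/def2-SVP: it moves by 0.0 kcal/mol. Its class, 116 steps computed alike, has a median of -0.1 kcal/mol for that change, with eight of ten from -0.6 kcal/mol to +0.3 kcal/mol: this step lies inside that span. Between B3LYP/def2-SVP and B3LYP-D3(BJ)/def2-SVP the class's median move is small, -0.1 kcal/mol: on a next step of this class computed alike it is the allowance that counts: 0.5 kcal/mol around the barrier at B3LYP/def2-SVP with the median added, as in eight of ten or more of these steps. On this step itself 60.6 kcal/mol with the median added gives 60.5 kcal/mol, 0.1 kcal/mol from the 60.6 kcal/mol at B3LYP-D3(BJ)/def2-SVP: within that allowance; with nothing added the two barriers lie 0.0 kcal/mol apart; this step is itself among the 116 steps counted.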